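Student: How do I read this reaction from its structures, and what can I say about its barrier?

Tutor: Start with the groups that sit on the reacting atoms as drawn in `C[N-:4][N+:2]#[C:6]C(F)(F)F.CO[CH:8]=[CH2:3]>>CO[C@@H:8]1[C:6](C(F)(F)F)=[N:2][N:4](C)[CH2:3]1`.

The step drawn here, read from left to right, is a 1,3-dipolar cycloaddition of a nitrile imine to an alkene.

Take the nitrile imine, `C[N-:4][N+:2]#[C:6]C(F)(F)F`, atom by atom. Its three reacting atoms form the chain C6, N2, N4. C6 carries the trifluoromethyl group and is joined to N2 by a triple bond. N2 bears the formal positive charge and has N4 and C6 as its two neighbours. N4 bears the formal negative charge and carries a methyl group.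

The partner, `CO[CH:8]=[CH2:3]`, is methyl vinyl ether. Its two reacting atoms, C8 and C3, are joined by a double bond. C8 carries the methoxy group and one hydrogen. C3 is the methylene end, with two hydrogens.

Now pair the ends of the chain with the ends of the double bond. The carbon with the trifluoromethyl group meets the carbon with the methoxy group, and the nitrogen with the methyl group meets the methylene end. So C6-C8 forms, and N4-C3 forms. Those two new bonds are paid for by the multiple bonds: C6-N2 drops from a triple to a double bond, and C8-C3 drops to a single bond. At the transition state the reacting atoms form a ring of five atoms.

The product, `CO[C@H:8]1[CH2:3][N:4](C)[N:2]=[C:6]1C(F)(F)F`, is a neutral five-membered ring containing both nitrogens. In it, C6 keeps the trifluoromethyl group and holds the double bond to N2, while C8 is a stereocentre bearing the methoxy group and one hydrogen.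

In this class two molecules meet at the saddle point; level, geometries and harmonic frequencies: B3LYP-D3(BJ)/def2-SVP, gas phase; both barriers count from the separated molecules.

Zero-point energy is what a molecule's vibrations keep at absolute zero; a barrier takes in its change from starting point to saddle point.

This reaction's barrier: 4.6 kcal/mol in electronic energy, 5.3 kcal/mol with zero-point energy; the correction is +0.7 kcal/mol.

176 reactions counted for the class: a median correction of +1.4 kcal/mol, four in five between +0.8 kcal/mol and +1.6 kcal/mol.

Adding 1.4 kcal/mol to the electronic barrier of each of these reactions gave the one with zero-point energy to within 0.6 kcal/mol in at least four cases in five: the margin to keep.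

For this reaction the sum is 6.0 kcal/mol, the computed barrier 5.3 kcal/mol: a gap of 0.7 kcal/mol, outside the margin.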